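I begin with what is drawn: `N[CH:4]=[O:1].CN/[C:6]([OH:2])=[CH:3]/C>>CN[C:6](=[O:2])[CH:3](C)[CH:4](N)[OH:1]`. C4 is a carbonyl carbon, and it carries an amino group and one hydrogen. C3 carries a methyl group and is double-bonded to C6. C6 carries a methylamino group and the hydroxyl oxygen O2, and H2 is bonded to O2.

Now I read across the arrow. Two bonds form and one breaks. C4-C3 is a new bond. O1-H2 is a new bond. O2-H2 breaks. C3-C6 drops to a single bond, C6-O2 rises to a double bond, and C4-O1 drops to a single bond. So H2 passes from O2 to O1 in the same step. At the saddle point the reacting atoms form a ring of six atoms: C4, C3, C6, O2, H2 and O1.

The saddle point and the minima on both sides were optimised at B3LYP-D3(BJ)/def2-SVP in the gas phase. Every other level here is a single point on those geometries. I have three questions. How high is this saddle point at the level of its geometry? What is the barrier once the dispersion term is taken away? What does a different functional with a different basis set give?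

I fix my convention: barriers are counted from the separated molecules; unless something else is named they are given in electronic energy, in the gas phase, at B3LYP-D3(BJ)/def2-SVP. The first answer is a barrier of 2.5 kcal/mol in electronic energy above the separated molecules at B3LYP-D3(BJ)/def2-SVP in the gas phase.

Next I take the dispersion term away and keep the rest. That level gives a barrier of 8.9 kcal/mol in electronic energy above the separated molecules at B3LYP/def2-SVP//B3LYP-D3(BJ)/def2-SVP in the gas phase. At B3LYP-D3(BJ)/def2-SVP, in electronic energy, the D3(BJ) dispersion term lowers the barrier, counted from the separated molecules, by 6.4 kcal/mol.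

Now I change functional and basis set at once. On those geometries the calculation gives a barrier of 8.9 kcal/mol in electronic energy above the separated molecules at M06-2X/def2-TZVP//B3LYP-D3(BJ)/def2-SVP in the gas phase. Set against B3LYP-D3(BJ)/def2-SVP, M06-2X/def2-TZVP//B3LYP-D3(BJ)/def2-SVP raises the barrier, counted from the separated molecules, by 6.4 kcal/mol, both in electronic energy in the gas phase.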